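Three groups stand next to the reacting atoms in `CC[C:8](C)=[C:2]=O.Fc1cc(F)cc([CH:7]=[O:6])c1>>CC[C@@:8]1(C)[C:2](=O)[O:6][C@H:7]1c1cc(F)cc(F)c1`: an ethyl and a methyl group on C8, and a difluorophenyl ring on C7. As drawn, from left to right, this step is a [2+2] cycloaddition of a ketene with a carbonyl compound to a beta-lactone. The ketene `CC[C:8](C)=[C:2]=O` is a row of three atoms, C8, C2 and an oxygen, joined by two double bonds. The aldehyde `[O:6]=[CH:7]c1cc(F)cc(F)c1` has its double bond between C7 and O6, and C7 also bears one hydrogen. The two fluorines stand meta to the ring carbon joined to C7, one on each side of the ring. The product side is one molecule, `CC[C@@:8]1(C)[C:2](=O)[O:6][C@H:7]1c1cc(F)cc(F)c1`, built on a four-membered ring. C8-C7 forms, a new carbon-carbon bond between the end carbon of the ketene and the formyl carbon. C2-O6 forms between the central carbon of the ketene and the aldehyde oxygen. C8-C2 drops to a single bond, and C7-O6 drops to a single bond. The ring runs C8, C2, O6, C7 and back to C8. C2 is now the carbonyl carbon of a cyclic ester, with O6 as the ring oxygen of that ester. Every atom of both starting molecules ends up in the product, and nothing is lost. The product is drawn with a set configuration at both C8 and C7, and each of these carbons carries four different groups. Throughout this class two molecules become one; everything here is at B3LYP-D3(BJ)/def2-SVP in the gas phase, the geometries and harmonic frequencies too; both reaction energies are taken between the separate, relaxed molecules of the two sides, the reactant side's energy being taken off the product side's. For this step the calculation gives a reaction energy of -32.5 kcal/mol in electronic energy and of -28.4 kcal/mol with zero-point energy: its correction is +4.1 kcal/mol. Zero-point energy is what vibrations hold even at absolute zero; one molecule made from two has more vibrations than the two had together. Across all classes, over 22,029 computed steps in which two molecules become one (none larger than 28 non-hydrogen atoms), around a median of +4.5 kcal/mol, four in five of the corrections lie from +3.4 kcal/mol to +5.6 kcal/mol; for a similar step of a class not counted here: add 4.5 kcal/mol to its electronic reaction energy; margin 1.1 kcal/mol. That margin comes from the classes counted, most of them cycloadditions, and holds less often outside them. Narrowed to this class (383 counted steps) the median correction is +4.8 kcal/mol and four in five fall between +4.2 kcal/mol and +5.2 kcal/mol; this step's own correction lies under that range. To estimate the reaction energy with zero-point energy of a further step of this class, add 4.8 kcal/mol to its electronic reaction energy and allow 0.6 kcal/mol, as far as that range reaches from the median; such a margin covers the correction alone and says nothing of how accurate either reaction energy is. Worked on this step, the rule by the count of molecules gives -28.0 kcal/mol; computed: -28.4 kcal/mol; 0.4 kcal/mol apart, inside the count's margin of 1.1 kcal/mol. By the class's median, -32.5 kcal/mol plus 4.8 kcal/mol, the estimate for this step is -27.7 kcal/mol: a gap of 0.7 kcal/mol to the computed -28.4 kcal/mol, outside the class's margin of 0.6 kcal/mol; here the coarser rule comes nearer.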